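`[CoH:3]<-1(<-[C-]#[O+])(<-[CH:4]([C@H](C2=CC(=O)C(=CC2=O)OC)c2ccc(cc2)OC)=[CH2:1]1)(<-[C-:2]#[O+])<-[C-]#[O+]`

I start at the metal. Co3 carries carbonyl groups, the hydride H3 and the alkene C1-C4, held side-on. That is the whole inner shell, and everything else hangs off C4. Here is the step: `[CoH:3]<-1(<-[C-]#[O+])(<-[CH:4]([C@H](C2=CC(=O)C(=CC2=O)OC)c2ccc(cc2)OC)=[CH2:1]1)(<-[C-:2]#[O+])<-[C-]#[O+]>>[Co:3](<-[C-]#[O+])(<-[C-]#[O+])([CH2:1][CH2:4][C@H](C1=CC(=O)C(OC)=CC1=O)c1ccc(cc1)OC)<-[C-:2]#[O+]`. In the starting complex Co3 carries three carbon monoxide ligands. Where does the alkene stand? The alkene starts lined up with the bond from Co3 to H3. C2 is the carbonyl I label, and I track it through the step. On Co3, C2 starts opposite H3, and at the end it stands beside H3. C4 carries the side chain, which ends in a methoxyquinone ring and a methoxyphenyl ring. The quinone ring keeps its carbonyl groups and its methoxy group in both drawings. C1 is the terminal carbon with its hydrogens. In the end drawing Co3 is bonded to C1 as an alkyl. I can name the event now. What happens here is a hydride shift from cobalt to the inner carbon of a bound alkene. What changes at the metal? C4-H3 forms, and Co3-H3 and Co3-C4 pass into an agostic contact. Now the method. A neural network potential named OrbMol v2 supplied both geometries and energies; OrbMol v2 imitates ωB97M-V/def2-TZVPD, and a small network taught at that level on similar steps corrected both geometries and energies. All three points were treated with paired spins, as a singlet. One arrangement of the ligands was computed. No other reactive group of the molecule was tried.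

The forecaster was given the drawing, the kind of step, the method and a note on the starting form, but no number. The forecaster reasoned that the carbonyl C2 opposite H3 weakened Co3-H3 and readied the small, mobile hydride to migrate. It judged that the alignment of the alkene left little reorganisation, and it expected an easy hop through a four-centre saddle point, early to mid-way. It reasoned that C4, carrying the bulky branch, was less accessible than the inner carbon of a simple terminal alkene, which lifted the barrier a little. It dismissed the electron-poor quinone as a remote inductive influence. It expected a primary alkyl on C1 with an open site, partly relieved by an agostic contact or a weak interaction with the side chain. It judged that trading a metal-hydrogen bond and the alkene hold for a carbon-hydrogen bond and a metal-alkyl bond made the step moderately downhill. It expected Co3-H3 to be stretched only a little at the transition state, and C4-H3 to be still long yet clearly engaged.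

Now the calculation speaks. The measure is gas-phase electronic energy, from the starting form. The climb is a 1.4 kcal/mol barrier. The barrier rests on one starting conformer. The guess for the barrier, 5.0 kcal/mol, was 3.6 kcal/mol too high. I note 7.2 kcal/mol for the reverse step. One barrier of the step, forward or back, is near the method's error. Zero-point energy is not part of the electronic energies, while a hydrogen moves in this step. How far down does the step end? The second minimum sits 5.8 kcal/mol below the first. The guess of -7.0 kcal/mol for end minus start proved 1.2 kcal/mol too low. Now I look at the moving hydrogen. C4-H3 is 1.62 Å at the saddle and 1.17 Å after the step. On C4-H3 in the transition structure the forecaster named 1.72 Å, which is 0.10 Å too long. What about the bond it leaves? Before the step Co3-H3 is 1.48 Å, at the saddle point 1.50 Å, after the step 1.74 Å. For Co3-H3 at the saddle the forecast stood at 1.52 Å, 0.02 Å too long. Then the cobalt and the inner carbon. At the transition state Co3-C4 is 2.15 Å; it is 2.25 Å before the step and 2.23 Å after the step. The outer carbon stays on the metal. Co3-C1 is 2.08 Å at the transition state and 1.97 Å after the step. In the end drawing C4-C1 is a single bond. C4-C1 runs from 1.36 Å before the step to 1.40 Å in the transition state and to 1.50 Å after the step. What does the ring of Co3, H3, C4 and C1 look like at the transition state? At the transition state the angle Co3-H3-C4 comes to 87°, and the angle C1-Co3-H3 is 88° at the transition state. Last I check the end form against its drawing. At the end H3 and C4 are held by Co3 in an agostic contact that is not drawn. The calculation did not choose which carbon ends on cobalt; the drawing set it.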